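How high is the barrier of this step, and which number does each way of quoting it give?

As drawn, the reaction is `c1cc(-c2ccccc2F)c(s1)[CH:7]=[O:8].C1C[C@H]([N:11]([C:10]2CCOC[CH:2]=2)C1)[C:3]([OH:9])=O>>[N+:11]1(/[C@H]([C:3](=O)[O-:9])CCC1)=[C:10]1\CCOC[C@@H:2]1[C@@H:7]([OH:8])c1sccc1-c1c(cccc1)F`. The aldehyde carbon C7 carries O8 and sits on a thiophene ring, whose neighbouring ring carbon bears a fluorophenyl group. In the other reactant, C2 is an alkene carbon of the oxygen-containing ring and is double-bonded to C10, and C10 carries N11 of the proline ring. The acid group with C3, O9 and H9 stands on the ring carbon next to N11. Two bonds form, C7-C2 and O8-H9, and H9-O9 breaks. N11-C10 rises to a double bond, C10-C2 and O8-C7 each drop to a single bond, and the product has a positive charge on N11 and a negative charge on O9. The drawing shows an addition of a proline enamine to an aldehyde.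

How high does the saddle point lie, in which kind of energy, and counted from what? To answer this, gas-phase electronic energy is meant, measured from the isolated molecules, unless noted. A neural network potential named OrbMol v2 gave both geometries and energies. On this basis this step has a barrier of 7.5 kcal/mol in electronic energy above the separated molecules. The path began from a single starting conformer.

The next kind of energy is free energy. The treatment of low modes after Grimme gives each vibration an entropy between that of a harmonic oscillator and that of a free rotor, closer to the rotor the softer the vibration, while zero-point energy and enthalpy stay harmonic. With this treatment the step shows a barrier of 22.2 kcal/mol in free energy (1 atm, 298 K, low modes after Grimme) above the separate molecules. As for the shift, free energy in place of electronic energy lifts the barrier counted from the separate molecules by 14.7 kcal/mol.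

From where is the barrier counted? The reactants offer two zeros: the molecules apart, and the two partners lying together. The second count gives a barrier of 20.9 kcal/mol in electronic energy above the complex of the two partners. The electronic barrier is 13.4 kcal/mol higher from the partners' complex than from the isolated molecules. For free energy the computation gives a barrier of 20.4 kcal/mol in free energy above the complex of both partners.

The step comes with a 2.4 kcal/mol reaction energy in electronic energy between the path's two minima (from the complex, not from the separated molecules). The potential stands in for ωB97M-V/def2-TZVPD. A correction fitted to DFT on similar steps lowered the energy of the saddle point by three tenths of a kcal/mol.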